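`N(c1cc(Br)c([c:7]c1)N(C(C)=O)C[CH:9]=[CH2:3])C(=O)Nc1cc(-c2nc(-c3c(cc(NC(c4cccnc4)=O)cc3)Cl)no2)ccc1`

I look at two bonds, C3-C7 and C3-C9, in this reaction: `N(c1cc(Br)c([c:7]c1)N(C(C)=O)C[CH:9]=[CH2:3])C(=O)Nc1cc(-c2nc(-c3c(cc(NC(c4cccnc4)=O)cc3)Cl)no2)ccc1>>N(C(=O)c1cccnc1)c1ccc(-c2nc(on2)-c2cccc(c2)NC(Nc2cc(c3[c:7](c2)[CH2:3][CH:9]CN3C(=O)C)Br)=O)c(Cl)c1`. No bond breaks as drawn. C3-C7 forms. C3-C9 falls to a single bond.

In kind, the step is a six-membered ring closure by an aryl radical on an allyl group.

Now the neighbours. C7 is the radical carbon of the benzene ring. It sits next to the ring carbon that bears the nitrogen. That nitrogen carries an acetyl group and the allyl group. C3 is the terminal methylene of the allyl group. C9 is its inner alkene carbon. The other neighbour of the nitrogen-bearing carbon holds the bromine. In the product the radical centre sits on C9.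

So I have four questions. What is the length of the new bond at the saddle point? How long is C3-C9 there? How high is the barrier? Where does the step finish?

I take the geometry now. The saddle point shows C3-C7 of length 2.32 Å at the saddle and a C3-C9 distance of 1.35 Å at the transition state. I set beside these a C3-C9 distance of 1.32 Å at the path's start and a C3-C9 distance of 1.49 Å at the product end. The finished ring has C3-C7 measuring 1.51 Å in the path's last minimum.

For the energies, barriers count from the reactant-side minimum, as gas-phase free energy (Grimme's treatment of low modes, 298 K, 1 atm). Energies and coordinates were obtained with a neural network potential named OrbMol v2. For this step the calculation gives a 5.3 kcal/mol barrier. The step finishes with a -36.1 kcal/mol reaction energy, between the minima at either end. One initial conformer stands behind the barrier. The potential approximates ωB97M-V in def2-TZVPD.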